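`c1ccc([C:3]#[N+:4][CH2-:1])cc1.CS[C:6]#[CH:5]`

What barrier, what lengths for the forming bonds C3-C6 and C1-C5 and what position of the transition state on the path belong to the step `c1ccc([C:3]#[N+:4][CH2-:1])cc1.CS[C:6]#[CH:5]>>CS[C:6]1=[CH:5][CH2:1][N:4]=[C:3]1c1ccccc1`?

The first thought on seeing the two structures was that the negative methylene end C1 of the dipole should be strongly nucleophilic. The forecaster judged the nitrile carbon C3 to be the more electrophilic end of the dipole. The phenyl group on C3 was expected to stabilise that end and to shield it somewhat. On the alkyne the methylthio group was expected to feed electron density into C6 and to stabilise negative charge building up there. The forecaster then mistook the bare terminal carbon C5 for the position most receptive to a nucleophile, though a π donor such as methylthio makes that carbon the nucleophilic end of the alkyne. The forecaster concluded that C1 would pair with C5 and that C1-C5 would be the more advanced bond at the transition state. C3-C6 was expected to lag behind and to stay rather long. The forecaster thought the dipole very reactive and pictured a small gap between its frontier orbitals and those of the alkyne. The barrier should therefore be low. The forecaster argued that a reaction forming two strong carbon-carbon bonds would release a great deal of energy and would pass an early transition state.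

Now to the structures and the calculation. The step drawn here, read from left to right, is a 1,3-dipolar cycloaddition of a nitrile ylide to an alkyne. Partner A is `[CH2-:1][N+:4]#[C:3]c1ccccc1`, which bears C1, C3 and N4, and partner B is `[CH:5]#[C:6]SC`, which bears C5 and C6. The drawn product holds a five-membered ring. The two bonds that form are C3-C6 and C1-C5, and the triple bonds C6-C5 of the alkyne and C3-N4 of the dipole are drawn double in the product. In the product the phenyl group stays on C3 and the methylthio group on C6, while C5 keeps its hydrogen and C1 its two hydrogens. Along the path the bonds change in one stage.

Unless the sentence names something else, read every energy as electronic energy with zero-point energy at ωB97M-V/def2-TZVP on geometries from B3LYP-D3(BJ)/def2-SVP in the gas phase and every barrier as measured from the separated molecules. Across the whole step the calculation finds a reaction energy of -90.8 kcal/mol between the separate, relaxed molecules of the two sides, in electronic energy with zero-point energy at ωB97M-V/def2-TZVP//B3LYP-D3(BJ)/def2-SVP in the gas phase. How high is the climb? The barrier in electronic energy with zero-point energy above the separated molecules in the gas phase, always with the saddle point and the minima on both sides as optimised at B3LYP-D3(BJ)/def2-SVP, comes to 2.3 kcal/mol at B3LYP-D3(BJ)/def2-SVP, 5.4 kcal/mol at M06-2X/6-311+G(d,p), 6.0 kcal/mol at M06-2X/def2-TZVP, 5.4 kcal/mol at ωB97X-D/def2-SVP and 5.5 kcal/mol at ωB97M-V/def2-TZVP. The blind forecast of 7.0 kcal/mol for the barrier in electronic energy with zero-point energy above the separated molecules at ωB97M-V/def2-TZVP//B3LYP-D3(BJ)/def2-SVP in the gas phase lies 1.5 kcal/mol over the calculated value and counts as a hit.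

What goes into that climb? Shape change has its price, and the first entry is 8.7 kcal/mol of electronic energy to distort partner A into its transition-state shape at B3LYP-D3(BJ)/def2-SVP in the gas phase. The second entry is 5.9 kcal/mol of electronic energy to distort partner B into its transition-state shape at B3LYP-D3(BJ)/def2-SVP in the gas phase. Set against these costs stands an electronic interaction energy of -13.1 kcal/mol between the two distorted partners at the transition state at B3LYP-D3(BJ)/def2-SVP in the gas phase. Between the frontier orbitals of the two partners, the gap from the HOMO of partner B to the LUMO of partner A at B3LYP-D3(BJ)/def2-SVP, 4.6 eV, is smaller than the gap from the HOMO of partner A to the LUMO of partner B at B3LYP-D3(BJ)/def2-SVP, 5.3 eV.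

Next comes the geometry of the saddle point. The optimised structure has C3-C6 at 2.54 Å at the transition state. The forecast of 2.55 Å for C3-C6 is 0.01 Å longer than the calculated value and counts as a hit. The other forming bond stands at C1-C5 at 2.42 Å. On this second distance, the forecast of 2.25 Å for C1-C5 is 0.17 Å shorter than the calculated value. For scale, the finished ring has C3-C6 at 1.50 Å at the product end of the path and C1-C5 at 1.50 Å.

How far has the electronic structure moved? Charges are IAO charges and bond orders are Wiberg bond orders in the IAO basis, at B3LYP-D3(BJ)/def2-SVP. On the dipole, the path opens with C3 with a charge of -0.06 e at the reactant end of the path and passes the saddle point with C3 with a charge of 0.02 e at the transition state. Its methylene end opens with C1 with a charge of -0.29 e at the reactant end of the path and passes with C1 with a charge of -0.23 e at the transition state. On the alkyne the terminal carbon goes from C5 with a charge of -0.25 e at the reactant end of the path to C5 with a charge of -0.28 e at the transition state. The forming bonds carry a bond order of 0.17 for C3-C6 and a bond order of 0.22 for C1-C5. The neighbouring bonds show a bond order of 2.57 for C6-C5 and a bond order of 1.47 for C1-N4. C3-C6 has covered 15% of the way to its product bond order, and C1-C5 has covered 21% of the way to its product bond order. On average the two forming bonds stand at 18% of their change in bond order, and the pair has a synchronicity of 0.86 at the transition state. As for where the transition state lies on the path, the blind forecast that the transition state would be early holds: the saddle point is early.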